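In the ylide `[CH2-:6]/[N+:7](C)=[CH:4]/C#N` the nitrogen N7 carries a formal positive charge and a methyl group, and it stands between two carbon ends. C6 is a bare methylene end with the formal negative charge, while C4 bears one hydrogen and a cyano group. The partner `[CH:9]1=[CH:3]C1` is a three-membered ring whose double bond joins C3 and C9; each of these two carbons is also tied to the ring's one methylene group. In the step the bonds C4-C3 and C6-C9 form, and C3-C9 and C4-N7 each drop to a single bond. The product `CN1C[C@H]2C[C@H]2[C@H]1C#N` is a five-membered nitrogen ring that shares an edge with a three-membered carbon ring. The saddle point treated is the endo one.

The forecaster reasoned that the cyano group would draw electron density out of the ylide and leave it a stabilised dipole. It reasoned that the ring double bond should already be bent toward the shape needed at the saddle point, so that the cost of reaching it would be small. From this it expected a barrier that is low but still positive. For the reaction energy the forecaster argued that two new carbon-carbon single bonds would replace two pi bonds. It also expected the opening of the ring double bond and the change of the charged ylide into a neutral amine to add to the energy set free, so the product should lie very low.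

Any energy needs a convention, and throughout this discussion barriers are counted from the separated molecules; unless something else is named they are given in electronic energy, in the gas phase, at ωB97M-V/def2-TZVP//B3LYP-D3(BJ)/def2-SVP. For the endo saddle point the calculation finds a barrier in electronic energy above the separated molecules at ωB97M-V/def2-TZVP//B3LYP-D3(BJ)/def2-SVP in the gas phase that comes to -2.6 kcal/mol. On this quantity, the blind forecast of 6.0 kcal/mol for the barrier in electronic energy above the separated molecules at ωB97M-V/def2-TZVP//B3LYP-D3(BJ)/def2-SVP in the gas phase came out 8.6 kcal/mol too high. The blind forecast of -70.0 kcal/mol for the reaction energy in electronic energy between the separate, relaxed molecules of the two sides at ωB97M-V/def2-TZVP//B3LYP-D3(BJ)/def2-SVP in the gas phase came out 22.9 kcal/mol too high.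

The same saddle point can be quoted in other kinds of energy. With the vibrational ground level included, going from electronic energy to electronic energy with zero-point energy at B3LYP-D3(BJ)/def2-SVP in the gas phase raises the barrier, counted from the separated molecules, by 1.5 kcal/mol. The thermal step comes next: going from electronic energy to enthalpy at B3LYP-D3(BJ)/def2-SVP in the gas phase moves the barrier, counted from the separated molecules, by 0.8 kcal/mol, which counts as about the same. The free energy is the following kind, and going from electronic energy to free energy (harmonic, 1 atm) at B3LYP-D3(BJ)/def2-SVP in the gas phase raises the barrier, counted from the separated molecules, by 13.2 kcal/mol, which leaves a barrier in free energy (harmonic, 1 atm) above the separated molecules at ωB97M-V/def2-TZVP//B3LYP-D3(BJ)/def2-SVP in the gas phase that comes to 10.6 kcal/mol. The harmonic entropy of soft vibrations can be replaced by the treatment after Grimme, in which the entropy of each vibration lies between that of a harmonic oscillator and that of a free rotor, closer to the rotor the softer the vibration, while zero-point energy and enthalpy stay harmonic. That treatment yields a barrier in free energy (low modes after Grimme, 1 atm) above the separated molecules at ωB97M-V/def2-TZVP//B3LYP-D3(BJ)/def2-SVP in the gas phase that comes to 10.8 kcal/mol. Changing the standard state as well, the computed value is a barrier in free energy (low modes after Grimme, 1 M) above the separated molecules at ωB97M-V/def2-TZVP//B3LYP-D3(BJ)/def2-SVP in the gas phase that comes to 8.9 kcal/mol.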